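`CC(C)[C:9]1=[C:8](C(F)(F)F)[CH2:6][S:1](=O)(=O)[CH2:4]1`

Study notes, drawing first. An isopropyl group sits on C9 and a trifluoromethyl group on C8, the two ring carbons joined by the double bond. C9 is bonded to the methylene carbon C4, C8 to the methylene carbon C6, and both methylene carbons are bonded to S1, which carries two oxygens. That makes a five-membered ring. The step as drawn: `CC(C)[C:9]1=[C:8](C(F)(F)F)[CH2:6][S:1](=O)(=O)[CH2:4]1>>CC(C)[C:9]([C:8](C(F)(F)F)=[CH2:6])=[CH2:4].O=[S:1]=O`.

As drawn, from left to right, this step is a cheletropic loss of sulfur dioxide from a 3-sulfolene to a diene.

Both C6-S1 and C4-S1 break. C6-C8 rises to a double bond, C9-C4 rises to a double bond, and C8-C9 drops to a single bond.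

The forecaster reasoned that both groups would act from the central carbons, away from the bonds that break. The forecaster thought the isopropyl group would be a mild donor and would favour a more open transition state. The forecaster thought the trifluoromethyl group would stabilise the developing diene through its inductive pull. It thought that group would do little at the carbons losing sulfur. The forecaster expected the two groups to put the barrier below that of the unsubstituted ring.

The forecaster reasoned that the step would trade two carbon-sulfur sigma bonds for one extra carbon-carbon pi bond and the conjugation of the diene. The forecaster thought the two neighbouring groups would twist the product diene and would cost part of that conjugation. The forecaster expected the electronic energy of the step to be uphill.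

Time for energies. Unless something else is named, an energy here is an electronic energy at ωB97M-V/def2-TZVP on geometries from B3LYP-D3(BJ)/def2-SVP in the gas phase, and a barrier is counted from the reactant at its lowest located minimum. The calculation finds a 35.4 kcal/mol barrier in electronic energy above the reactant at its lowest located minimum at ωB97M-V/def2-TZVP//B3LYP-D3(BJ)/def2-SVP in the gas phase. The blind forecast of 32.0 kcal/mol for the barrier in electronic energy above the reactant at its lowest located minimum at ωB97M-V/def2-TZVP//B3LYP-D3(BJ)/def2-SVP in the gas phase was 3.4 kcal/mol too low.

Moving through the levels, the barrier in electronic energy above the reactant at its lowest located minimum in the gas phase, always with the saddle point and the minima on both sides as optimised at B3LYP-D3(BJ)/def2-SVP, comes to 20.7 kcal/mol at B3LYP-D3(BJ)/def2-SVP, 24.4 kcal/mol at B3LYP/6-31G(d), 27.1 kcal/mol at B3LYP-D3(BJ)/def2-TZVP, 30.2 kcal/mol at ωB97X-D/def2-SVP and 35.4 kcal/mol at ωB97M-V/def2-TZVP. Taking the geometry's own level as the reference, in electronic energy in the gas phase, the change from B3LYP-D3(BJ)/def2-SVP to B3LYP/6-31G(d)//B3LYP-D3(BJ)/def2-SVP raises the barrier, counted from the reactant at its lowest located minimum, by 3.7 kcal/mol. Likewise, in electronic energy in the gas phase, the change from B3LYP-D3(BJ)/def2-SVP to B3LYP-D3(BJ)/def2-TZVP//B3LYP-D3(BJ)/def2-SVP raises the barrier, counted from the reactant at its lowest located minimum, by 6.4 kcal/mol, and in electronic energy in the gas phase, the change from B3LYP-D3(BJ)/def2-SVP to ωB97X-D/def2-SVP//B3LYP-D3(BJ)/def2-SVP raises the barrier, counted from the reactant at its lowest located minimum, by 9.5 kcal/mol.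

Continuum solvent comes last: going from the gas phase to a conductor-like polarizable continuum model of acetonitrile at B3LYP-D3(BJ)/def2-SVP, in electronic energy, raises the barrier, counted from the reactant at its lowest located minimum, by 1.8 kcal/mol, and going from the gas phase to the SMD (solvation model based on density) continuum model of acetonitrile at B3LYP-D3(BJ)/def2-SVP, in electronic energy, raises the barrier, counted from the reactant at its lowest located minimum, by 2.1 kcal/mol. Same check in the other solvent: going from the gas phase to a conductor-like polarizable continuum model of toluene at B3LYP-D3(BJ)/def2-SVP, in electronic energy, raises the barrier, counted from the reactant at its lowest located minimum, by 1.1 kcal/mol, and going from the gas phase to the SMD (solvation model based on density) continuum model of toluene at B3LYP-D3(BJ)/def2-SVP, in electronic energy, raises the barrier, counted from the reactant at its lowest located minimum, by 1.4 kcal/mol.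

Where does the step lead? The path has a reaction energy in electronic energy between the minima at the two ends of the path at ωB97M-V/def2-TZVP//B3LYP-D3(BJ)/def2-SVP in the gas phase that comes to 13.6 kcal/mol. The same path shows a reaction energy in electronic energy between the minima at the two ends of the path at B3LYP-D3(BJ)/def2-SVP in the gas phase that comes to 0.7 kcal/mol. The calculation also has a reaction energy in electronic energy between the separate, relaxed molecules of the two sides at ωB97M-V/def2-TZVP//B3LYP-D3(BJ)/def2-SVP in the gas phase that comes to 18.8 kcal/mol. The blind forecast of 7.0 kcal/mol for the reaction energy in electronic energy between the separate, relaxed molecules of the two sides at ωB97M-V/def2-TZVP//B3LYP-D3(BJ)/def2-SVP in the gas phase was 11.8 kcal/mol too low.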